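Which groups sit on or next to the reacting atoms? The pyrone `O=c1o[cH:1][c:7](C(F)(F)F)[cH:8][cH:3]1` has a six-membered ring, and its reacting carbons are C1 and C3. The ring oxygen stands next to C1, and the trifluoromethyl group sits on C7, on the other side of C1. The ring carbonyl carbon stands next to C3. In the alkyne `O=[N+]([O-])c1ccc([C:4]#[CH:9])cc1`, the para-nitrophenyl group sits on C4, and C9 is the terminal carbon with its hydrogen.

What do the two molecules become? They combine into one molecule as drawn: `O=c1o[cH:1][c:7](C(F)(F)F)[cH:8][cH:3]1.O=[N+]([O-])c1ccc([C:4]#[CH:9])cc1>>O=C1O[C@H:1]2[C:7](C(F)(F)F)=[CH:8][C@@H:3]1[C:4](c1ccc([N+](=O)[O-])cc1)=[CH:9]2`.

The step drawn here, read from left to right, is a Diels-Alder reaction of a 2-pyrone with an alkyne.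

Which bonds are new on the product side? Two bonds form, C3-C4 and C1-C9. The alkyne carbon that bears the aryl group joins the pyrone carbon next to the carbonyl carbon, and the terminal alkyne carbon joins the pyrone carbon next to the ring oxygen.

Which bonds are gone? No link between two atoms is cut; what disappears are multiple bonds. With the pyrone drawn in localised double bonds, C7-C1 drops to a single bond, and C3-C8 drops to a single bond. Between them, C8-C7 rises to a double bond. The triple bond C4-C9 is a double bond on the product side.

What does the product look like? In `O=C1O[C@@H:1]2[CH:9]=[C:4](c3ccc([N+](=O)[O-])cc3)[C@H:3]1[CH:8]=[C:7]2C(F)(F)F`, C1 and C3 are bridgehead carbons, each with one hydrogen, and both are drawn as stereocentres. Three bridges of two atoms each link them: the ring oxygen with the carbonyl carbon, C7 with C8, and C9 with C4.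

A single level serves throughout, B3LYP-D3(BJ)/def2-SVP in the gas phase, for geometries and harmonic frequencies too; throughout this class two molecules become one; each reaction energy is the difference between the separate, relaxed molecules of the two sides: what the product side has, less what the reactant side has; each species counts as an ideal gas at 1 atm, 298.15 K.

In electronic energy the reaction energy is -38.1 kcal/mol, in free energy -20.2 kcal/mol: this step's correction comes to +17.9 kcal/mol.

By itself the entropy term is +14.6 kcal/mol: of two molecules' translation and rotation only one molecule's is left in the product; the rest of the correction, +3.3 kcal/mol, is zero-point energy and thermal enthalpy.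

Class aside, over 22,021 computed steps in which two molecules become one, none larger than 28 non-hydrogen atoms, the corrections centre on a median of +18.1 kcal/mol, with four in five between +16.1 kcal/mol and +19.7 kcal/mol; without a class to go by, the estimate is the electronic reaction energy plus 18.1 kcal/mol, give or take 2.0 kcal/mol. That margin comes from the classes counted, most of them cycloadditions, and does not hold for every class: many steps that join two molecules add only about 15 kcal/mol.

Counting this class alone, 389 steps give a median correction of +18.1 kcal/mol, four in five between +16.6 kcal/mol and +18.9 kcal/mol; this step's own correction lies inside that range.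

On a further step of the class the estimate of the reaction energy in free energy is its electronic reaction energy plus 18.1 kcal/mol, give or take 1.5 kcal/mol (how far that range reaches from its median); both margins are on the correction between the two kinds of energy, neither on the level's own error.

For this step the coarser estimate is -20.0 kcal/mol, the computed value -20.2 kcal/mol: 0.2 kcal/mol away, inside the coarser rule's margin of 2.0 kcal/mol.

With the class's median instead, -38.1 kcal/mol plus 18.1 kcal/mol makes -20.0 kcal/mol, 0.2 kcal/mol away from the computed -20.2 kcal/mol, inside the class's margin of 1.5 kcal/mol; the two estimates are equally close.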